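The reaction drawn as `COC(=O)c1ccc([C:3]#[N+:6][N-:9][C:8](OC)=[CH2:4])cc1>>COC(=O)c1ccc([C:3]2=[N:6][N:9]=[C:8](OC)[CH2:4]2)cc1` has one bond to make, C3-C4, and none to break as drawn. In the same step C8-C4 drops to a single bond, N9-C8 rises to a double bond, and C3-N6 is drawn triple at the start and double at the end. The new bond joins the two ends of a chain of five atoms, so a five-membered ring closes.

What is varied, and where does it stand? The reactant above is `[CH2:4]=[C:8]([N-:9][N+:6]#[C:3]c1ccc(C(=O)OC)cc1)OC`, and its partner in the series is `[CH2:4]=[C:8]([N-:9][N+:6]#[C:3]c1ccc(F)cc1)OC`. Both carry a phenyl ring on C3, and they differ in what stands at the para position of that ring: an ester group in one, a fluorine atom in the other. C3 is one of the two atoms joined by the new bond, and the ring that bears the varied group is attached directly to it.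

What does this one change do to the barrier? For the energies, what follows is electronic energy at ωB97M-V/def2-TZVP on geometries from B3LYP-D3(BJ)/def2-SVP in the gas phase, with each barrier counted from the reactant at its lowest located minimum, wherever nothing else is named. In the calculation, from the 4-fluorophenyl member to the 4-(methoxycarbonyl)phenyl member the barrier in electronic energy above the reactant at its lowest located minimum at ωB97M-V/def2-TZVP//B3LYP-D3(BJ)/def2-SVP in the gas phase goes up by 1.5 kcal/mol, from 11.5 kcal/mol to 13.0 kcal/mol.

Now the transition states, where the atoms of the new bond come first. What charge do C3 and C4 carry there in each member? For the terms used here, by bond order is meant the Wiberg bond order in the IAO basis, by charge the IAO charge, at B3LYP-D3(BJ)/def2-SVP. At these two atoms, the two members are about the same in the charge on C3 and the charge on C4, all at the transition state.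

Where along the path does the saddle point lie? For this pair, the transition state is early in both members.

And where does each step end, once the ring has closed? At the far end of the path, the reaction energy in electronic energy between the reactant and the product, each at its lowest located minimum at ωB97M-V/def2-TZVP//B3LYP-D3(BJ)/def2-SVP in the gas phase for the 4-fluorophenyl member, -56.0 kcal/mol, and that for the 4-(methoxycarbonyl)phenyl member, -55.4 kcal/mol, are about the same.

What does the calculation that supplied the geometries give for the same pair? From that calculation, the barrier in electronic energy above the reactant at its lowest located minimum at B3LYP-D3(BJ)/def2-SVP in the gas phase for the 4-(methoxycarbonyl)phenyl member, 16.2 kcal/mol, is higher than that for the 4-fluorophenyl member, 14.6 kcal/mol.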